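In the reaction as drawn, `c1ccc([C:1]#[N+:7][S-:9])cc1.C/[CH:3]=[CH:6]\CC#N>>C[C@@H:3]1[C:1](c2ccccc2)=[N:7][S:9][C@@H:6]1CC#N`, the two ends of the dipole `[S-:9][N+:7]#[C:1]c1ccccc1` add across a cis alkene. C1 of the dipole carries a phenyl ring, N7 stands between C1 and S9, and S9 carries no further group. On the alkene, C3 carries a methyl group in both members and C6 carries the group that is varied. In the cyanomethyl member, with the alkene `C/[CH:3]=[CH:6]\CC#N`, a saturated carbon stands between C6 and the nitrile. In the 3-furyl member, with the alkene `C/[CH:3]=[CH:6]\c1ccoc1`, the furan ring is bonded directly to C6. Two bonds form, C1-C3 and S9-C6, and C3-C6 drops to a single bond and C1-N7 to a double bond in the same step. The change therefore sits on an atom that gains a bond, while C1, C3 and S9 keep the same groups in both members.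

The forecaster reasoned that the 3-furyl ring would be conjugated with the alkene. It reasoned that this ring should bring the frontier orbitals of the alkene into better match with the dipole and should spread any partial character building on C6. The forecaster expected the cyanomethyl group to act only inductively through its saturated carbon, and it expected that alkene to stay an ordinary alkyl-type partner. The forecaster expected the 3-furyl member to have the lower barrier, by a gap of the kind that would separate a conjugated aryl alkene from a simple alkyl alkene facing the same dipole.

The setting, unless another is named: electronic energy, ωB97M-V/def2-TZVP//B3LYP-D3(BJ)/def2-SVP, the gas phase, with a barrier measured from the separated molecules. On the order of the two barriers, the blind forecast that the 3-furyl member would have the lower barrier does not hold: the barrier in electronic energy above the separated molecules at ωB97M-V/def2-TZVP//B3LYP-D3(BJ)/def2-SVP in the gas phase for the cyanomethyl member, 9.7 kcal/mol, is lower than that for the 3-furyl member, 11.6 kcal/mol. In the calculation, the barrier in electronic energy above the separated molecules at ωB97M-V/def2-TZVP//B3LYP-D3(BJ)/def2-SVP in the gas phase of the 3-furyl member lies 1.9 kcal/mol above that of the cyanomethyl member. For the size of that gap, the blind forecast of 2.5 kcal/mol for the gap by which the 3-furyl member would lie below the other, both barriers taken in electronic energy above the separated molecules at ωB97M-V/def2-TZVP//B3LYP-D3(BJ)/def2-SVP in the gas phase, came out 4.4 kcal/mol too large.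

Each member's transition state comes next. Bond orders are Wiberg bond orders in the IAO basis and charges are IAO charges, at B3LYP-D3(BJ)/def2-SVP. The atom that carries the changed group is C6, and the bond it gains is S9-C6. The next bond to ask about is C1-C3, at the other alkene carbon. Across the two members, the two members are about the same in the mean share of their change in bond order that the two forming bonds have made, the charge on C1, the charge on S9, the charge on C3 and the charge on C6, all at the transition state. The place of the saddle point on the path is a further question, and the transition state is early in both members. How evenly the two new bonds change is the next thing to look at. Here the synchronicity at the transition state of the 3-furyl member, 0.83, is smaller than that at the transition state of the cyanomethyl member, 0.95.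

The path ends at the two rings `C[C@@H:3]1[C:1](c2ccccc2)=[N:7][S:9][C@@H:6]1CC#N` and `C[C@H:3]1[C:1](c2ccccc2)=[N:7][S:9][C@H:6]1c1ccoc1`, each with the phenyl group on C1 and the methyl group on C3. For this end of the step, the reaction energy in electronic energy between the separate, relaxed molecules of the two sides at ωB97M-V/def2-TZVP//B3LYP-D3(BJ)/def2-SVP in the gas phase for the 3-furyl member, -49.7 kcal/mol, is higher than that for the cyanomethyl member, -51.7 kcal/mol. The barriers can also be read at the level of the geometries, where the barrier in electronic energy above the separated molecules at B3LYP-D3(BJ)/def2-SVP in the gas phase for the cyanomethyl member, 5.3 kcal/mol, and that for the 3-furyl member, 6.3 kcal/mol, are about the same.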